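Four bonds have to change in the step `COC[C@@H:4]1[CH2:3][C:6](OC)=[N:5]1>>COC/[CH:4]=[N:5]/[C:6](OC)=[CH2:3]`: C3-C4, C3-C6, N5-C4 and C6-N5.

As drawn, from left to right, this step is a four-electron ring opening of a 1-azetine.

The reactant contains a four-membered ring of three carbons and one nitrogen. Going round it, C3 is joined to C4 and to C6, C6 carries a double bond to N5, and N5 is joined to C4 by a single bond. The product has no ring: the same four atoms stand in an open chain that reads C3, C6, N5, C4, with a double bond at each end of that chain and a single bond in its middle.

C3-C4 breaks, and the two atoms that it joined become the two termini of the chain. C3-C6 rises to a double bond, which gives the product a methylene end at C3. N5-C4 rises to a double bond as well. C6-N5 drops to a single bond. No bond forms between atoms that are unbonded in the reactant: one of the four changes is the loss of a connection, and the other three are changes of order between atoms that stay joined. The drawings fix which bonds change; they give no measure of how far each has changed at any point between the two structures.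

The reacting atoms differ in what they bear. C4 carries a methoxymethyl group and one hydrogen, and in the reactant it is the one stereocentre of the molecule. In the product C4 keeps both the group and the hydrogen, and it is no longer a stereocentre. C6 carries a methoxy group, bonded through its oxygen, on both sides of the arrow. C3 carries two hydrogens and no other group, and it keeps both. N5 carries no substituent at all; its two neighbours are C4 and C6 in both structures. The oxygen of the methoxymethyl group stands one carbon away from C4, whereas the oxygen of the methoxy group is bonded directly to C6. No hydrogen changes its atom, and reactant and product are isomers.

How far a bond has come means the share that it has made of its change in Wiberg bond order between the path's two ends; energies are electronic, at B3LYP-D3(BJ)/def2-SVP, in the gas phase, counted from the minimum at the reactant end of the path.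

34.2 kcal/mol up to the saddle point, +3.7 kcal/mol from end to end of the path.

At the saddle point C3-C4 measures 2.17 Å (bond order 0.55).

48%: so far the breaking bond has come at the saddle point; over 284 steps of the class, computed alike, the median is 46%, and the middle eight tenths run from 44% to 50%: this step lies inside that span.

Up to a reaction energy of -6.2 kcal/mol, their median, these steps make up the more downhill half, with saddle points at a median of 45%; the other half at 47%: in this class the bonds have come less far at the saddle points of the more downhill steps; this step is of the less downhill half.

Its class beside two others computed alike, in the order of their median reaction energies; each gives that median and the median of how far the bonds have come at the saddle points: a 1,3-dipolar cycloaddition of a nitrile sulfide to an alkene, 410 steps: -33.6 kcal/mol, 27%; a transfer of two hydrogens from formic acid to an imine, drawn as one step, 37 steps: -17.3 kcal/mol, 50%; this step's class, 284 steps: -6.2 kcal/mol, 46%.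

On a next step of this step's class allow for 4 points to either side of the class's median: eight of ten or more of its steps lie within that; less far the more downhill that next step is. At the more reliable ωB97M-V/def2-TZVP the median reaction energy for the 1,3-dipolar cycloaddition of a nitrile sulfide to an alkene would be about -44 kcal/mol in place of -33.6 kcal/mol.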